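`Cl[C:8]#[N+:9][O-:1].C[C:7]1=[CH:5]CCC1=O`

Both reactions share one partner, `Cl[C:8]#[N+:9][O-:1]`: C8 bears the chlorine and is triply bonded to N9, which carries a formal positive charge, and O1 carries a formal negative charge. Both also share the frame of the other partner, a ring of five carbons with a ketone and one ring double bond, C7-C5. C7 stands next to the ketone carbon, and C5 bears one hydrogen. The bond changes are shared as well. C8-C7 forms at one end of the double bond and O1-C5 forms at the other, C7-C5 drops to a single bond, C8-N9 drops to a double bond, and a new ring of five atoms closes through C7, C5, O1, N9 and C8, fused to the carbon ring. The chlorine stays on C8 and the ketone stays in place.

Only one group differs, and it stands on C7: a methyl group in `C[C:7]1=[CH:5]CCC1=O`, a methoxy group in `CO[C:7]1=[CH:5]CCC1=O`. The changed group sits directly on an atom that gains a bond, and in each product C7 carries this group, C5, C8 and the ketone carbon. Three things stay open. What does the exchange of methyl for methoxy do to the barrier? What does it do at the transition state? Where does each step end?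

What follows is electronic energy at ωB97M-V/def2-TZVP on geometries from B3LYP-D3(BJ)/def2-SVP in the gas phase wherever nothing else is named, with each barrier counted from the separated molecules. From the methyl member to the methoxy member the barrier in electronic energy above the separated molecules at ωB97M-V/def2-TZVP//B3LYP-D3(BJ)/def2-SVP in the gas phase goes up by 2.1 kcal/mol, from 8.8 kcal/mol to 10.9 kcal/mol.

The transition states come next, each with its reacting atoms in a ring of five. The bond orders are of Wiberg's kind, in the IAO basis, at B3LYP-D3(BJ)/def2-SVP. The group stands on C7, and the bond to ask about there is C8-C7. How far has it come in each member? Then O1-C5, at the carbon with one hydrogen: how far has that bond come? And how evenly do the two forming bonds share the change? The two members are about the same in the mean share of their change in bond order that the two forming bonds have made, the share of its change in bond order that C8-C7 has made, the share of its change in bond order that O1-C5 has made and the synchronicity, all at the transition state. Where on the path does each saddle point lie? The transition state is early in both members.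

Then the end of the step, with both new bonds in place and the new ring closed. How do the two reaction energies stand side by side? The reaction energy in electronic energy between the separate, relaxed molecules of the two sides at ωB97M-V/def2-TZVP//B3LYP-D3(BJ)/def2-SVP in the gas phase for the methyl member, -55.4 kcal/mol, is lower than that for the methoxy member, -51.0 kcal/mol. The optimised structures themselves supply a second pair of barriers: the barrier in electronic energy above the separated molecules at B3LYP-D3(BJ)/def2-SVP in the gas phase for the methyl member, 3.7 kcal/mol, is lower than that for the methoxy member, 5.9 kcal/mol.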